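`C[Si:7](C)(C)[C@@H:1]1[CH:4]=[CH:5][CH:2]=[C:9]1C1CC1`

Student: Can you take me through this step on a substituted cyclopentadiene and tell me how high its barrier is?

Tutor: Gladly, and we begin with the groups on the atoms that react. In the reactant, C1 is a ring carbon that carries a hydrogen and a trimethylsilyl group, attached through Si7. C9, its neighbour in the ring, carries a cyclopropyl group. The reaction as drawn is `C[Si:7](C)(C)[C@@H:1]1[CH:4]=[CH:5][CH:2]=[C:9]1C1CC1>>C[Si:7](C)(C)[C@:9]1(C2CC2)[CH:1]=[CH:4][CH:5]=[CH:2]1`. The step drawn here, read from left to right, is a [1,5]-sigmatropic shift of a silyl group around a cyclopentadiene ring.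

Let us read the reactant ring with care. It is a five-membered carbon ring: going round from C1 one meets C4, C5, C2 and C9, and C9 is bonded back to C1. C1 is the one ring carbon with four single bonds. The other four ring carbons make up the diene: C4 is double-bonded to C5, C2 is double-bonded to C9, and a single bond joins C5 to C2. C2, C4 and C5 each carry one hydrogen. Si7 carries three methyl groups, and these stay on it in the product, as the cyclopropyl group stays on C9 and the hydrogen stays on C1.

Now the changes. Si7-C1 breaks and Si7-C9 forms, which hands the silyl group to the ring neighbour. Four ring bonds change their order in the same step: C9-C2 drops to a single bond, C5-C4 drops to a single bond, C1-C4 rises to a double bond, and C2-C5 rises to a double bond.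

The product has a new saturated ring carbon, C9, which bears both the trimethylsilyl group and the cyclopropyl group, and C1 now stands in a ring double bond and bears its hydrogen.

Both barriers are electronic energies in the gas phase, counted from the reactant at its lowest located minimum, on geometries from B3LYP-D3(BJ)/def2-SVP. This step's barrier is 14.7 kcal/mol at M06-2X/def2-TZVP and 15.5 kcal/mol at ωB97M-V/def2-TZVP: it moves by +0.8 kcal/mol. In its class, 212 steps computed alike, the same change comes to +1.0 kcal/mol in the median and to between +0.7 kcal/mol and +1.1 kcal/mol in eight of ten: this step lies inside that span. In eight of ten or more of these steps the class's median, added to the barrier at M06-2X/def2-TZVP, gave the barrier at ωB97M-V/def2-TZVP to within 0.3 kcal/mol: on a next step of the class computed alike allow for that much. Held against this step: the sum, 15.7 kcal/mol, lies 0.2 kcal/mol from the barrier at ωB97M-V/def2-TZVP, 15.5 kcal/mol: inside the allowance.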